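Bonds to sort out in `C=CC[N+:1](=[CH2:4])[O-:2].FC(F)(F)[CH:7]=[CH2:6]>>C=CC[N:1]1[CH2:4][C@H:7](C(F)(F)F)[CH2:6][O:2]1`: C4-C7 and O2-C6 are the two new ones, and each joins an atom of one molecule to an atom of the other. On the left stand the nitrone `C=CC[N+](=C)[O-]` and the alkene `C=CC(F)(F)F`; on the right stands one molecule, `C=CCN1C[C@H](C(F)(F)F)CO1`. As drawn, from left to right, this step is a 1,3-dipolar cycloaddition of a nitrone to an alkene.

Now the atoms, one molecule at a time. In the nitrone, N1 has three neighbours: O2, C4 and the carbon of an allyl group. N1 is drawn with a formal positive charge and O2 with a formal negative charge. C4 is a methylene end, double-bonded to N1 and carrying two hydrogens. The allyl group has a carbon-carbon double bond of its own, one carbon removed from N1, and that double bond stands the same on both sides of the arrow.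

The alkene is a short one. C6 is its methylene end, with two hydrogens. C7 carries one hydrogen and the trifluoromethyl group. The two ends of its double bond therefore differ as drawn, and the labels say which end goes where: the nitrone carbon C4 bonds to C7, the carbon with the trifluoromethyl group, and the oxygen O2 bonds to the methylene end C6.

Tracing the changes on the drawn structures: C4-C7 forms. O2-C6 forms. C4-N1 drops to a single bond. C7-C6 drops to a single bond. N1 and O2 are joined by a single line on both sides, and the formal charges on those two atoms are gone on the right.

The product is a ring of five atoms, running N1, C4, C7, C6, O2 and back to N1. N1 keeps its allyl group outside the ring. C7 lies between C4 and C6, keeps the trifluoromethyl group and one hydrogen, and is drawn as a stereocentre. C4 and C6 are ring methylene groups, and O2 carries its two ring bonds and nothing else.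

At the saddle point the reacting atoms form a ring of five atoms, and this transition state is the endo one. How far a bond has come means the share that it has made of its change in Wiberg bond order between the path's two ends; energies are electronic, at B3LYP-D3(BJ)/def2-SVP, in the gas phase, counted from the complex of the two partners. 10.4 kcal/mol up to the saddle point, -25.8 kcal/mol from end to end of the path. The saddle point has C4-C7 at 2.19 Å (bond order 0.37) and O2-C6 at 2.04 Å (bond order 0.40). The 415 steps of its class, computed alike, have a median of 39% for how far the two forming bonds have come at the saddle point, and eight of ten lie between 30% and 42%; here it is 38% on the mean: this step lies inside that span. Of these steps the half with a reaction energy of -20.9 kcal/mol or under has its saddle points at a median of 37%, the other half at 41%: in this class the bonds have come less far at the saddle points of the more downhill steps; this step is of the more downhill half. Three classes computed alike, in the order of their median reaction energies, each with that median and with the median of how far the bonds have come at its saddle points: 123 steps of the kind a 1,3-dipolar cycloaddition of an azomethine ylide to an alkyne: -67.2 kcal/mol, 21%; this step's own class, 415 steps: -20.9 kcal/mol, 39%; 45 steps of the kind a loss of dihydrogen from a cyclohexa-1,4-diene to an arene: -3.4 kcal/mol, 47%. In this step's class the bonds have come within 9 points of the class's median in eight of ten or more of the steps: so much to allow for on a next step of the class; less far the more downhill that next step is.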